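`C=CC/[N+:3]([O-:7])=[CH:6]/c1ccccc1.FC(F)(F)[C:2]#[CH:1]`

Start with the ring in which the bonds change: it has five atoms, C6, N3 and O7 from one partner and C1 and C2 from the other. Here is the reaction as drawn: `C=CC/[N+:3]([O-:7])=[CH:6]/c1ccccc1.FC(F)(F)[C:2]#[CH:1]>>C=CC[N:3]1[O:7][CH:1]=[C:2](C(F)(F)F)[C@H:6]1c1ccccc1`.

The step drawn here, read from left to right, is a 1,3-dipolar cycloaddition of a nitrone to an alkyne.

Take the left side apart, the way you take any drawn reaction apart. In `C=CC/[N+:3]([O-:7])=[CH:6]/c1ccccc1`, N3 carries a formal plus charge and O7 a formal minus charge. N3 is doubly bonded to C6, and it also bears an allyl group. C6 bears a hydrogen and a phenyl ring. The other partner, `[CH:1]#[C:2]C(F)(F)F`, has a triple bond between C1 and C2. C1 bears a hydrogen, and C2 bears the trifluoromethyl group.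

Two bonds form: C6-C2 and O7-C1. N3 stays bonded to both O7 and C6, so a ring closes through N3, O7, C1, C2 and C6. On the right, C6-N3 drops to a single bond and C2-C1 is drawn as a double bond. N3-O7 is drawn as a single bond on both sides. The formal charges on N3 and O7 are gone from the drawing on the right. The allyl group keeps its carbon-carbon double bond as drawn, and the phenyl ring stays on C6.

Unless something else is named, an energy here is an electronic energy at B3LYP-D3(BJ)/def2-SVP in the gas phase and a barrier is counted from the complex of the two partners. Bond orders are Wiberg bond orders in the IAO basis.

Now look at the pairs C6 and C2, O7 and C1. The point at 25% of the stretch of the path in which the bonds change has an electronic energy at B3LYP-D3(BJ)/def2-SVP in the gas phase of 12.4 kcal/mol above the complex of the two partners, with 2.46 Å for C6-C2 (bond order 0.13), 2.18 Å for O7-C1 (0.20).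

Where does the transition state lie? The transition state is reached at 43% of the stretch of the path in which the bonds change.

How high is that climb? The calculation gives a 15.0 kcal/mol barrier above the complex of the two partners, in electronic energy at B3LYP-D3(BJ)/def2-SVP in the gas phase. Next to it stands a 17.3 kcal/mol barrier above the complex of the two partners, in electronic energy at ωB97M-V/def2-TZVP//B3LYP-D3(BJ)/def2-SVP in the gas phase.

How far have the bond changes come at that point? Judged by how far the bond changes have come at the transition state, 31% on average (under 40% early, over 60% late), the transition state is early; the per cent of the stretch says where it lies on the way, which is another measure.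

The path has a single stage.

Now to C6-C2 and O7-C1 again. The point at 98% of the stretch of the path in which the bonds change has an electronic energy at B3LYP-D3(BJ)/def2-SVP in the gas phase of 29.3 kcal/mol below the complex of the two partners, with 1.60 Å for C6-C2 (bond order 0.92), 1.39 Å for O7-C1 (1.05).

At 98% of that stretch the path is not yet at its end: the energy there lies 14.0 kcal/mol above the minimum at the product end of the path. For the step as a whole there is a reaction energy that comes to -43.3 kcal/mol between the minima at the two ends of the path, in electronic energy at B3LYP-D3(BJ)/def2-SVP in the gas phase.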